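Which six atoms make up the ring in which the bonds change at the saddle point? A careful reader asks for the structures before anything else, and the reaction as drawn supplies them: `FC(F)(F)/[CH:4]=[CH:5]/[CH:6]=[CH2:8].O=C1C=C(F)C(=O)[CH:3]=[CH:1]1>>O=C1C=C(F)C(=O)[C@@H:3]2[C@H:4](C(F)(F)F)[CH:5]=[CH:6][CH2:8][C@H:1]12`. As drawn, from left to right, this step is a Diels-Alder reaction.

The chain of four carbons runs C4, C5, C6, C8, with the trifluoromethyl group on C4 and a methylene end at C8. Its partner is a six-membered ring with two carbonyl groups and a fluorine; C1 and C3 are the two ring carbons of the double bond that bears no fluorine. Two bonds form, C8-C1 and C4-C3. C6-C5 rises to a double bond, while C8-C6, C5-C4 and C1-C3 drop to a single bond. These are the six atoms of the ring at the saddle point: C1, C3, C4, C5, C6 and C8. Its shape is endo.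

What has to be known about that saddle point before any number can be trusted? Its level, to begin with. The saddle point and the minima on both sides were optimised at B3LYP-D3(BJ)/def2-SVP, and every other level is a single point on those geometries. How high is the barrier, and how far does its number differ from level to level? What becomes of the reaction energy? Barriers are counted from the separated molecules; unless something else is named they are given in electronic energy, in the gas phase, at B3LYP-D3(BJ)/def2-SVP.

Take the shifts one at a time. What does B3LYP-D3(BJ)/def2-TZVP, with only the basis set changed, do to the barrier? From B3LYP-D3(BJ)/def2-SVP to B3LYP-D3(BJ)/def2-TZVP//B3LYP-D3(BJ)/def2-SVP the barrier, counted from the separated molecules, rises by 5.7 kcal/mol; both barriers are in electronic energy in the gas phase. What of M06-2X/6-31G(d), where functional and basis set both differ? From B3LYP-D3(BJ)/def2-SVP to M06-2X/6-31G(d)//B3LYP-D3(BJ)/def2-SVP the barrier, counted from the separated molecules, rises by 2.2 kcal/mol; both barriers are in electronic energy in the gas phase. And M06-2X/def2-TZVP, the last of the three? From B3LYP-D3(BJ)/def2-SVP to M06-2X/def2-TZVP//B3LYP-D3(BJ)/def2-SVP the barrier, counted from the separated molecules, rises by 7.1 kcal/mol; both barriers are in electronic energy in the gas phase.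

A shift alone leaves the sceptic asking for the barriers themselves. With the saddle point and the minima on both sides kept as optimised at B3LYP-D3(BJ)/def2-SVP, the barrier in electronic energy above the separated molecules in the gas phase comes to 8.3 kcal/mol at B3LYP-D3(BJ)/def2-SVP, 14.0 kcal/mol at B3LYP-D3(BJ)/def2-TZVP, 10.5 kcal/mol at M06-2X/6-31G(d) and 15.4 kcal/mol at M06-2X/def2-TZVP.

Now the other end of the path, where the new six-membered ring of `O=C1C(F)=CC(=O)[C@H:1]2[CH2:8][CH:6]=[CH:5][C@@H:4](C(F)(F)F)[C@@H:3]12` stands closed and the trifluoromethyl group sits on C4. The level of the geometries gives a reaction energy of -42.3 kcal/mol at B3LYP-D3(BJ)/def2-SVP in the gas phase, in electronic energy, between the separate, relaxed molecules of the two sides. The single point with the changed basis set gives a reaction energy of -30.8 kcal/mol at B3LYP-D3(BJ)/def2-TZVP//B3LYP-D3(BJ)/def2-SVP in the gas phase, in electronic energy, between the separate, relaxed molecules of the two sides. Next in the same order comes a reaction energy of -47.8 kcal/mol at M06-2X/6-31G(d)//B3LYP-D3(BJ)/def2-SVP in the gas phase, in electronic energy, between the separate, relaxed molecules of the two sides. The last level gives a reaction energy of -39.5 kcal/mol at M06-2X/def2-TZVP//B3LYP-D3(BJ)/def2-SVP in the gas phase, in electronic energy, between the separate, relaxed molecules of the two sides.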